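The drawing comes first: `F/[CH:4]=[CH:9]/[CH:2]=[CH2:7].C1COC([CH:5]=[O:1])O1>>F[C@@H:4]1[CH:9]=[CH:2][CH2:7][C@@H:5](C2OCCO2)[O:1]1`. Fluorine sits on C4, at one end of the diene chain C4, C9, C2, C7, and C7 at the other end is a plain methylene end. The aldehyde carbon C5 carries a dioxolane ring, and O1 is its carbonyl oxygen. Two bonds form, C7-C5 and C4-O1, and a six-membered ring closes. C2-C9 rises to a double bond, while C7-C2, C9-C4 and C5-O1 each drop to a single bond.

The step drawn here, read from left to right, is a hetero-Diels-Alder reaction of a diene with a heterodienophile.

The forecaster reasoned that the acetal group on C5 would do little to activate the carbonyl. It judged the dienophile to be an ordinary aldehyde. It argued that aldehydes would make poor partners for neutral dienes, and it expected a barrier above that of an all-carbon diene with an electron-poor alkene. The forecaster expected that trading a carbonyl pi bond and an alkene pi bond for two sigma bonds should pay, but it reasoned that the strong carbon-oxygen pi bond would make the gain smaller than in an all-carbon case. It also thought the fluorine beside the ring oxygen on C4 would add some stabilization.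

Unless something else is named, an energy here is an electronic energy at ωB97M-V/def2-TZVP on geometries from B3LYP-D3(BJ)/def2-SVP in the gas phase and a barrier is counted from the separated molecules. The calculation gives a 16.1 kcal/mol barrier above the separated molecules, in electronic energy at ωB97M-V/def2-TZVP//B3LYP-D3(BJ)/def2-SVP in the gas phase. The blind forecast of 28.0 kcal/mol for the barrier in electronic energy above the separated molecules at ωB97M-V/def2-TZVP//B3LYP-D3(BJ)/def2-SVP in the gas phase came out 11.9 kcal/mol too high.

A chemist planning a reaction wants to see what that figure becomes in other kinds of energy. The next rung is an 18.6 kcal/mol barrier above the separated molecules, in electronic energy with zero-point energy at ωB97M-V/def2-TZVP//B3LYP-D3(BJ)/def2-SVP in the gas phase. Then comes a 17.4 kcal/mol barrier above the separated molecules, in enthalpy at ωB97M-V/def2-TZVP//B3LYP-D3(BJ)/def2-SVP in the gas phase. The rung after that is a 32.3 kcal/mol barrier above the separated molecules, in free energy (harmonic, 1 atm) at ωB97M-V/def2-TZVP//B3LYP-D3(BJ)/def2-SVP in the gas phase.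

The treatment of low modes after Grimme gives each vibration an entropy between that of a harmonic oscillator and that of a free rotor, closer to the rotor the softer the vibration, while zero-point energy and enthalpy stay harmonic. That treatment brings a 32.7 kcal/mol barrier above the separated molecules, in free energy (low modes after Grimme, 1 atm) at ωB97M-V/def2-TZVP//B3LYP-D3(BJ)/def2-SVP in the gas phase. A change of standard state brings a 30.4 kcal/mol barrier above the separated molecules, in free energy (harmonic, 1 M) at ωB97M-V/def2-TZVP//B3LYP-D3(BJ)/def2-SVP in the gas phase, and in the Grimme treatment a 30.8 kcal/mol barrier above the separated molecules, in free energy (low modes after Grimme, 1 M) at ωB97M-V/def2-TZVP//B3LYP-D3(BJ)/def2-SVP in the gas phase.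

So far every count began at the separated molecules. The complex of the two partners is the other starting point. From there the climb comes out as an 18.6 kcal/mol barrier above the complex of the two partners, in electronic energy at ωB97M-V/def2-TZVP//B3LYP-D3(BJ)/def2-SVP in the gas phase. The same start yields a 23.0 kcal/mol barrier above the complex of the two partners, in free energy (harmonic, 1 atm) at ωB97M-V/def2-TZVP//B3LYP-D3(BJ)/def2-SVP in the gas phase.

Now to where the step leads. The two sides differ by a reaction energy of -41.2 kcal/mol between the separate, relaxed molecules of the two sides, in electronic energy at ωB97M-V/def2-TZVP//B3LYP-D3(BJ)/def2-SVP in the gas phase. The blind forecast of -14.0 kcal/mol for the reaction energy in electronic energy between the separate, relaxed molecules of the two sides at ωB97M-V/def2-TZVP//B3LYP-D3(BJ)/def2-SVP in the gas phase came out 27.2 kcal/mol too high. The path has a reaction energy of -38.7 kcal/mol between the minima at the two ends of the path, in electronic energy at ωB97M-V/def2-TZVP//B3LYP-D3(BJ)/def2-SVP in the gas phase. It also shows a reaction energy of -35.2 kcal/mol between the minima at the two ends of the path, in electronic energy at B3LYP-D3(BJ)/def2-SVP in the gas phase.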